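On seeing `C[c:5]1[cH:8][n:6]([CH3:9])[n:3][n:4]1` beside `C[C:5]1=[N:4][N:3]=[N:6][C@H:8]1[CH3:9]`, the forecaster thought of a methyl group walking along the edge of a five-membered ring. The methyl carbon C9 is bonded to the ring nitrogen N6 in the reactant and to the neighbouring ring carbon C8 in the product. The bond C9-N6 breaks and the bond C9-C8 forms. No second molecule takes part. The labelled reaction is `C[c:5]1[n:4][n:3][n:6]([CH3:9])[cH:8]1>>C[C:5]1=[N:4][N:3]=[N:6][C@H:8]1[CH3:9]`.

What would such a shift cost? The forecaster reasoned that the ring would give up its cyclic stabilisation on the way to a product with a saturated ring carbon. It reasoned further, mistakenly, that a bridged arrangement of three centres, with C9 between N6 and C8, would get no help from orbital symmetry, when in fact such a suprafacial sigmatropic shift over this ring's π system is thermally allowed. The methyl group on C5 was expected to do nothing of note for the migrating centre. The lone pairs on N3 and N4 were expected to ease the loosening of the bond to nitrogen, but the forecaster thought that this would leave the cost where it was. The barrier should on this reasoning be among the heavy ones for a step within one molecule.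

Where on the path would the saddle point lie? The forecaster assumed a product of much greater energy than the reactant and inferred that the transition state should look like the product. C9 was expected to have gone over to C8 for the greater part, with the bond to N6 stretched.

How long would the two partial bonds be? The forecaster argued that the forming bond to carbon should be the longer of the two, since a bond between two carbons would be longer at rest than one between carbon and nitrogen.

Now the geometry. In the optimised reactant the methyl group is attached through C9-N6 measuring 1.45 Å at the reactant end of the path. The bridge at the saddle point then has C9-N6 measuring 1.89 Å at the transition state. On this departing bond, the forecast of 1.95 Å for C9-N6 is 0.06 Å longer than the calculated value and counts as a hit.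

The other arm of the bridge is C9-C8 measuring 1.98 Å, and in the product minimum the finished bond is C9-C8 measuring 1.53 Å at the product end of the path. The blind forecast of 2.05 Å for C9-C8 at the transition state is 0.07 Å longer than the calculated value and counts as a hit.

What kind of stationary point is this? The bridged structure has a single imaginary frequency of 778i cm-1, and the path runs in one stage. Within that mode, of the stretching of the two forming and breaking bonds in the imaginary mode, C9-N6 makes up 58%, and of the stretching of the two forming and breaking bonds in the imaginary mode, C9-C8 makes up 42%.

How high is it? For the convention, energies are given in electronic energy at ωB97M-V/def2-TZVP//B3LYP-D3(BJ)/def2-SVP in the gas phase, unless something else is named, and a barrier is counted from the minimum at the reactant end of the path. The two minima are separated by a reaction energy of 17.7 kcal/mol in electronic energy between the minima at the two ends of the path at ωB97M-V/def2-TZVP//B3LYP-D3(BJ)/def2-SVP in the gas phase. The climb to the bridge comes out as a 67.8 kcal/mol barrier in electronic energy above the minimum at the reactant end of the path at ωB97M-V/def2-TZVP//B3LYP-D3(BJ)/def2-SVP in the gas phase. As to that height, the blind forecast of 65.0 kcal/mol for the barrier in electronic energy above the minimum at the reactant end of the path at ωB97M-V/def2-TZVP//B3LYP-D3(BJ)/def2-SVP in the gas phase lies 2.8 kcal/mol under the calculated value.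

How far have the bonds come at the top? A word on the measure: the bond orders are of Wiberg's kind, in the IAO basis and the charges are IAO charges, at B3LYP-D3(BJ)/def2-SVP. The methyl carbon is tied to the ring through C9-N6 with a bond order of 0.46 at the transition state and C9-C8 with a bond order of 0.43. Around the ring the calculation finds N6-N3 with a bond order of 1.39, N4-N3 with a bond order of 1.40 and C5-N4 with a bond order of 1.45, and beside them stands C8-C5 with a bond order of 1.32. Expressed as progress, C9-N6 stands at 54% of its change in bond order, and C9-C8 stands at 43% of its change in bond order. On average the two forming and breaking bonds stand at 48% of their change in bond order. Regarding the place of the saddle point on the path, the blind forecast that the transition state would be late does not hold: the transition state is central.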